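In `[C@H]1(CC(c2c(cccc2)O1)=O)c1cc(OC)[c:8]([O-:1])c(c1)[N+](=O)[O-].[CH3:5][Br:9]>>[C@H]1(c2cc(OC)[c:8]([O:1][CH3:5])c([N+]([O-])=O)c2)Oc2ccccc2C(=O)C1.[Br-:9]` the bond to be made is O1-C5 and the bond to be broken is C5-Br9. The step is an SN2 attack on an alkyl halide by an aryloxide. On the reactant side O1 bears the formal negative charge of the substrate and is attached to the ring carbon C8, while C5 is the methyl carbon of the bromomethane, bonded to Br9. In the products O1 carries C5 as a methyl group, and Br9 stands alone as bromide, with the negative charge.

How high is the saddle point between these two sides? And when one speaks of the barrier of this step, which number is meant: what does the kind of energy do to it, and what does the zero of the count do to it?

An energy needs a convention, and here it is this: gas-phase electronic energy is meant, counted from the separated molecules, unless noted. OrbMol v2 (a neural network potential) supplied the energies and coordinates. The calculation gives this step a 7.6 kcal/mol barrier above the isolated molecules, in electronic energy. The barrier comes from one starting conformer.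

Next comes the kind of energy: what becomes of this barrier once the vibrations enter? In the treatment of low modes after Grimme, the entropy of each vibration lies between that of a harmonic oscillator and that of a free rotor, the softer the vibration the closer to the rotor, while zero-point energy and enthalpy stay harmonic. On the scale of free energy (low modes treated after Grimme, 1 atm and 298 K), the barrier counted from the separated molecules stands 12.1 kcal/mol above its value in electronic energy. For the same saddle point the computed value is a 19.7 kcal/mol barrier above the isolated molecules, in free energy.

The other choice is the zero of the count. The substrate and the bromomethane are two partners, and two partners offer two zeros: each molecule apart from the other, or both held together in one minimum on the reactant side. How far do those two zeros lie from each other? Moved to the second zero, the saddle point carries a 17.1 kcal/mol barrier above the complex of the two partners, in electronic energy. The electronic barrier is 9.5 kcal/mol higher from the complex of the two partners than from the isolated molecules. With the last of the four numbers, the calculation arrives at a 19.2 kcal/mol barrier above the two partners' complex, in free energy. The potential was built to copy ωB97M-V/def2-TZVPD.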